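In the reaction `C[CH2:4][OH:5].CC(C)C[C:2](C(F)F)=[O:7]>>C[CH:4]=[O:5].CC(C)C[C@@H:2](C(F)F)[OH:7]`, C4 carries a methyl group, the oxygen O5 and the hydrogen H4, with H5 on O5, while the carbonyl carbon C2 sits between a difluoromethyl group and an isobutyl chain and is double-bonded to O7. O7 bears no hydrogen as drawn. H4-C2 and H5-O7 form, and H4-C4 and O5-H5 break. C4-O5 rises to a double bond, and C2-O7 drops to a single bond. The step drawn here, read from left to right, is an uncatalysed transfer of two hydrogens from an alcohol to a carbonyl group. The drawn structures fix which bonds change; they leave open how high the path climbs and in what sequence.

The forecaster reasoned that the barrier should be high for an uncatalysed transfer of this kind, and it thought that the fluorinated group on C2 would take some of that off. The motion of H4 as a hydride was thought to be the slow, heavy part that defines the saddle. The forecaster expected O5 to become acidic and O7 basic as H4 left C4, so that H5 would move in response. It reasoned that O5-H5 would already be stretching at the saddle and that H5-O7 would complete afterwards. The forecaster concluded that the path would read as two stages through one transition state, since the proton would relay behind the hydride. The forecaster pictured H4 roughly midway between C4 and C2, and it judged that the transition state would be central.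

For the calculation that follows, unless the sentence names something else, read every energy as electronic energy at B3LYP-D3(BJ)/def2-SVP in the gas phase and every barrier as measured from the complex of the two partners. Throughout, bond orders are Wiberg bond orders in the IAO basis. For H4 and H5, at 4% of the stretch of the path in which the bonds change, the electronic energy at B3LYP-D3(BJ)/def2-SVP in the gas phase is 9.9 kcal/mol above the complex of the two partners, with H4-C2 at 1.93 Å (bond order 0.05), H5-O7 at 1.69 Å (0.09), H4-C4 at 1.11 Å (0.89), O5-H5 at 0.97 Å (0.78).

Where does the transition state lie? The transition state lies at 52% of the stretch of the path in which the bonds change. The calculation puts the climb to it at a barrier of 33.7 kcal/mol at ωB97M-V/def2-TZVP//B3LYP-D3(BJ)/def2-SVP in the gas phase, in electronic energy, above the complex of the two partners. Its counterpart is a barrier of 28.7 kcal/mol at B3LYP-D3(BJ)/def2-SVP in the gas phase, in electronic energy, above the complex of the two partners. The blind forecast of 35.0 kcal/mol for the barrier in electronic energy above the complex of the two partners at B3LYP-D3(BJ)/def2-SVP in the gas phase lies 6.3 kcal/mol over the calculated value. As for position, the blind forecast that the transition state would be central holds: the four forming and breaking bonds have made 50% of their change in bond order at the transition state, on average: by that measure (under 40% early, over 60% late) it is central; where it lies on the way, in per cent of the stretch, is another measure.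

Do the four bonds change together or one after the other? H4-C2, H5-O7, H4-C4 and O5-H5 are about equally far along at the transition state. At H4, H4-C4 reaches half of its change at 51% of the stretch of the path in which the bonds change, and H4-C2 reaches half of its change at 52% of that stretch. At H5, O5-H5 reaches half of its change at 52% of that stretch, and H5-O7 reaches half of its change at 52% of that stretch. The blind forecast that O5-H5 would change before H5-O7 along the path stays open: the calculation does not settle it. The forecast that the path would run in two stages does not hold: along the path the bonds change in one stage.

Returning to H4 and H5, at 96% of the stretch of the path in which the bonds change, the electronic energy at B3LYP-D3(BJ)/def2-SVP in the gas phase is 11.6 kcal/mol above the complex of the two partners, with H4-C2 at 1.10 Å (bond order 0.85), H5-O7 at 0.98 Å (0.76), H4-C4 at 1.77 Å (0.07), O5-H5 at 1.65 Å (0.11). The path goes on beyond the point at 96% of that stretch: the energy there is still 12.9 kcal/mol above the minimum at the product end of the path. The step has a reaction energy of -1.3 kcal/mol at B3LYP-D3(BJ)/def2-SVP in the gas phase, in electronic energy, between the minima at the two ends of the path.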